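`N#C[C:1]1=[CH:4][CH:6]=[CH:3]C1.N#C[CH:2]=[CH2:7]`

Every diene here is a cyclopentadiene with one group on a diene end, and that group sits right on a reacting carbon, C1. The diene ends are C1 and C3, with C4 and C6 between them, and a ring methylene joins C1 and C3. The five dienes, in turn, are `N#C[C:1]1=[CH:4][CH:6]=[CH:3]C1` with a cyano group, `Cl[C:1]1=[CH:4][CH:6]=[CH:3]C1` with chlorine, `CC[C:1]1=[CH:4][CH:6]=[CH:3]C1` with an ethyl group, `C[C:1]1=[CH:4][CH:6]=[CH:3]C1` with a methyl group and `CO[C:1]1=[CH:4][CH:6]=[CH:3]C1` with a methoxy group. The partner is the same alkene each time, `[CH2:7]=[CH:2]C#N`, with its own cyano group on C2 and a bare methylene end at C7. The only change in the drawings is the group on C1.

Two bonds form, C1-C2 and C3-C7, and the reacting atoms make a ring of six atoms at the transition state. C1-C4 drops to a single bond, C6-C3 drops to a single bond, C2-C7 drops to a single bond, and C4-C6 rises to a double bond. The cyano member serves as the drawn case: `N#C[C:1]1=[CH:4][CH:6]=[CH:3]C1.N#C[CH:2]=[CH2:7]>>N#C[C@:1]12C[C@H:3]([CH:6]=[CH:4]1)[CH2:7][C@@H:2]2C#N`. C1 and C2 are neighbours in the product, so the varied group and the cyano group of the alkene end up on adjacent carbons.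

Sorting the groups by the atom that touches C1 gives three sets. The cyano, ethyl and methyl groups are joined through carbon, the methoxy group through oxygen, and the chloro group is a single atom. Within the carbon set, the methyl group is a carbon with three hydrogens, the ethyl group is a two-carbon chain, and the cyano group is a carbon triply bonded to nitrogen. The cyano member therefore carries a cyano group on each partner.

From these drawings alone, a forecaster would have to guess the ranking of the barriers. The forecaster reasoned that the alkene would be electron-poor and that the barrier would hang on how well the diene could give electrons to it. The forecaster expected that the methoxy member would have the lowest barrier because its oxygen lone pair should make it the strongest donor. The forecaster thought that methyl and ethyl would both be mild donors. It reasoned that ethyl would need a little more room at C1 and would sit slightly above methyl. The forecaster judged that chloro would come above the two alkyl members because its inductive pull would outweigh the weak donation from its lone pairs. The forecaster expected that the cyano member would have the highest barrier because a strong acceptor on the diene would be the worst match for an electron-poor alkene.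

Now to the calculation. Unless something else is named, an energy here is an electronic energy at ωB97M-V/def2-TZVP on geometries from B3LYP-D3(BJ)/def2-SVP in the gas phase, and a barrier is counted from the separated molecules. The blind forecast that the barriers would rise in the order the methoxy member, the methyl member, the ethyl member, the chloro member and the cyano member holds as far as the calculation tells them apart: in rising order of the barrier in electronic energy above the separated molecules at ωB97M-V/def2-TZVP//B3LYP-D3(BJ)/def2-SVP in the gas phase: the methoxy member, 11.7 kcal/mol; the ethyl member, 12.8 kcal/mol, and the methyl member, 12.8 kcal/mol, about the same; the chloro member, 14.2 kcal/mol; the cyano member, 16.3 kcal/mol. All five barriers sit inside a range of 4.6 kcal/mol between the lowest and the highest value of the barrier in electronic energy above the separated molecules at ωB97M-V/def2-TZVP//B3LYP-D3(BJ)/def2-SVP in the gas phase in the series.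

A good place to start looking for a companion to these barriers is the energy each whole reaction gives back. For the five reactions, in rising order of the reaction energy in electronic energy between the separate, relaxed molecules of the two sides at ωB97M-V/def2-TZVP//B3LYP-D3(BJ)/def2-SVP in the gas phase: the ethyl member, -32.2 kcal/mol, and the methyl member, -32.2 kcal/mol, and the chloro member, -32.1 kcal/mol, about the same; the methoxy member, -28.7 kcal/mol; the cyano member, -27.0 kcal/mol. Does the reaction energy go along with the barrier here? Among the five members, in four of the seven pairs that differ in both, the lower barrier in electronic energy above the separated molecules at ωB97M-V/def2-TZVP//B3LYP-D3(BJ)/def2-SVP in the gas phase goes with the lower reaction energy between the separate, relaxed molecules of the two sides, in the other three with the higher: the two do not go one way together; in two further pairs the barrier differs though the reaction energy does not.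

Next come the transition states themselves. By bond order is meant the Wiberg bond order in the IAO basis, by charge the IAO charge, at B3LYP-D3(BJ)/def2-SVP. The transition state is early in all five members. How far have the two new bonds come at that point? On average the two forming bonds stand at 39% of their change in bond order at the transition state of the cyano member. On average the two forming bonds stand at 37% of their change in bond order at the transition state of the chloro member, and on average the two forming bonds stand at 36% of their change in bond order at the transition state of the methoxy member.

How evenly do the two bonds share the work? Across the group, in rising order of the synchronicity at the transition state: the methoxy member, 0.62; the cyano member, 0.72, and the chloro member, 0.76, and the methyl member, 0.76, and the ethyl member, 0.77, about the same. Taking the two new bonds one at a time, C3-C7 is further along than C1-C2 at the transition state of the cyano member. At the transition state of the methyl member, C1-C2 is less advanced than C3-C7, and at the transition state of the methoxy member, C3-C7 is further along than C1-C2.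

Now the distance across the bond that closes on the group-bearing carbon. The optimised structures have C1-C2 at 2.44 Å at the transition state of the cyano member, C1-C2 at 2.39 Å at the transition state of the chloro member and C1-C2 at 2.40 Å at the transition state of the ethyl member. Beside these stand C1-C2 at 2.41 Å at the transition state of the methyl member and C1-C2 at 2.51 Å at the transition state of the methoxy member. And the C1-C2 distance at the transition state, does it go along with the barrier? Among the five members, in four of the six pairs that differ in both, the lower barrier in electronic energy above the separated molecules at ωB97M-V/def2-TZVP//B3LYP-D3(BJ)/def2-SVP in the gas phase goes with the longer C1-C2 distance at the transition state, in the other two with the shorter: the two do not go one way together; in three further pairs the barrier differs though that distance does not.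

Now the charges at the same point, beginning on the alkene. The carbon that carries the cyano group comes out as C2 with a charge of -0.19 e at the transition state of the cyano member, C2 with a charge of -0.21 e at the transition state of the chloro member and C2 with a charge of -0.22 e at the transition state of the ethyl member. Beside these stand C2 with a charge of -0.22 e at the transition state of the methyl member and C2 with a charge of -0.26 e at the transition state of the methoxy member. The other diene end has C3 with a charge of -0.09 e at the transition state of the cyano member and C3 with a charge of -0.13 e at the transition state of the methoxy member. That leaves the carbon that carries the varied group, and for this atom in rising order of the charge on C1 at the transition state: the cyano member, -0.02 e; the chloro member, 0.01 e; the ethyl member, 0.06 e, and the methyl member, 0.06 e, about the same; the methoxy member, 0.25 e. Does the charge on C1 at the transition state go along with the barrier? Among the five members, in every pair that differs in both, the lower barrier in electronic energy above the separated molecules at ωB97M-V/def2-TZVP//B3LYP-D3(BJ)/def2-SVP in the gas phase goes with the more positive charge on C1 at the transition state.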